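Which groups sit on the reacting atoms of `C/[C:7](C(=O)C(F)(F)F)=[S+:4]\[O-:9].C[C:2]#[C:6]C=O>>C[C@@:7]1(C(=O)C(F)(F)F)[S:4][O:9][C:6](C=O)=[C:2]1C`? On the left, C7 carries a methyl group and a carbonyl group that bears a trifluoromethyl group. C7 is doubly bonded to S4, which has a formal positive charge, and S4 holds O9, which has a formal negative charge. In the other molecule, C2 and C6 are joined by a triple bond; C2 carries a methyl group and C6 an aldehyde group.

Which bonds must change? Two bonds form, C7-C2 and O9-C6. C7-S4 drops to a single bond, and C2-C6 is drawn triple on the left and double on the right. The product is a ring of five atoms: C7, S4, O9, C6 and C2.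

As drawn, from left to right, this step is a 1,3-dipolar cycloaddition of a sulfine (a thiocarbonyl oxide) to an alkyne. This sulfine has two forms, and this step starts from the one with the larger group on carbon across from the oxygen; its barrier and reaction energy count from that form alone.

The saddle point and the minima on both sides were optimised at B3LYP-D3(BJ)/def2-SVP in the gas phase, and every other level is a single point on those geometries. What does going to each of those levels do to the barrier? How high is the barrier at each of them? And what is the reaction energy at each?

Unless the sentence names something else, read every energy as electronic energy at B3LYP-D3(BJ)/def2-SVP in the gas phase and every barrier as measured from the separated molecules.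

What does the dispersion term do on its own? As computed, at B3LYP-D3(BJ)/def2-SVP, in electronic energy, the D3(BJ) dispersion term lowers the barrier, counted from the separated molecules, by 10.1 kcal/mol.

What do the next two levels do, with a change of basis set between them? In the calculation, in electronic energy in the gas phase, the change from B3LYP-D3(BJ)/def2-SVP to M06-2X/6-311+G(d,p)//B3LYP-D3(BJ)/def2-SVP raises the barrier, counted from the separated molecules, by 4.7 kcal/mol. For the second of the pair, in electronic energy in the gas phase, the change from B3LYP-D3(BJ)/def2-SVP to M06-2X/def2-TZVP//B3LYP-D3(BJ)/def2-SVP raises the barrier, counted from the separated molecules, by 11.0 kcal/mol.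

Two levels remain, each with the basis set of the one just named. Taking the first of them, in electronic energy in the gas phase, the change from B3LYP-D3(BJ)/def2-SVP to PBE0-D3(BJ)/def2-TZVP//B3LYP-D3(BJ)/def2-SVP raises the barrier, counted from the separated molecules, by 7.0 kcal/mol. Closing the series, in electronic energy in the gas phase, the change from B3LYP-D3(BJ)/def2-SVP to ωB97M-V/def2-TZVP//B3LYP-D3(BJ)/def2-SVP raises the barrier, counted from the separated molecules, by 10.1 kcal/mol.

How high, then, are the barriers themselves, taken in the same order? In the calculation, level after level on the same structures (the saddle point and the minima on both sides, from B3LYP-D3(BJ)/def2-SVP), the barrier in electronic energy above the separated molecules in the gas phase reads 14.6 kcal/mol at B3LYP-D3(BJ)/def2-SVP, 24.7 kcal/mol at B3LYP/def2-SVP, 19.3 kcal/mol at M06-2X/6-311+G(d,p), 25.6 kcal/mol at M06-2X/def2-TZVP, 21.6 kcal/mol at PBE0-D3(BJ)/def2-TZVP and 24.7 kcal/mol at ωB97M-V/def2-TZVP.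

What remains is the other end of the step, the product `CC1=C(C=O)OS[C@@]1(C)C(=O)C(F)(F)F`, counted against the two molecules on the left. The calculation puts the step at a -59.3 kcal/mol reaction energy at B3LYP-D3(BJ)/def2-SVP in the gas phase, in electronic energy, between the separate, relaxed molecules of the two sides, and beside it stands a -49.7 kcal/mol reaction energy at B3LYP/def2-SVP//B3LYP-D3(BJ)/def2-SVP in the gas phase, in electronic energy, between the separate, relaxed molecules of the two sides. Next come a -59.4 kcal/mol reaction energy at M06-2X/6-311+G(d,p)//B3LYP-D3(BJ)/def2-SVP in the gas phase, in electronic energy, between the separate, relaxed molecules of the two sides and a -48.9 kcal/mol reaction energy at M06-2X/def2-TZVP//B3LYP-D3(BJ)/def2-SVP in the gas phase, in electronic energy, between the separate, relaxed molecules of the two sides. The series closes with a -49.4 kcal/mol reaction energy at PBE0-D3(BJ)/def2-TZVP//B3LYP-D3(BJ)/def2-SVP in the gas phase, in electronic energy, between the separate, relaxed molecules of the two sides and a -49.9 kcal/mol reaction energy at ωB97M-V/def2-TZVP//B3LYP-D3(BJ)/def2-SVP in the gas phase, in electronic energy, between the separate, relaxed molecules of the two sides.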